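In `C/[CH:3]=[N+:1](/C)[O-:7].N#C[C:6]#[C:4]C#N>>C[C@H:3]1[N:1](C)[O:7][C:4](C#N)=[C:6]1C#N`, a methyl group and a hydrogen atom sit on C3, a second methyl group sits on N1, and a cyano group sits on each of the alkyne carbons C4 and C6. O7 bears a formal negative charge and carries no group beyond its bond to N1, and N1 bears the matching formal positive charge. As drawn, from left to right, this step is a 1,3-dipolar cycloaddition of a nitrone to an alkyne.

The nitrone `C/[CH:3]=[N+:1](/C)[O-:7]` brings three atoms to the step: C3, joined to N1 by a double bond, and O7, joined to N1 by a single bond. C3 and O7 are the two ends of this chain, with N1 between them. The alkyne `N#C[C:6]#[C:4]C#N` brings two atoms, C6 and C4, joined by a triple bond. Its chain of four carbons is capped by a nitrogen at each end, and neither alkyne carbon bears a hydrogen atom. The molecule is symmetric as drawn: apart from their labels, C4 and C6 have identical surroundings, each being bonded to its alkyne partner and to one cyano group.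

Two bonds form between the two molecules. C3-C6 joins the carbon end of the nitrone to one alkyne carbon, and O7-C4 joins the oxygen end to the other alkyne carbon. C3-N1 drops to a single bond, and C6-C4 drops from a triple to a double bond. N1 stays bonded to O7, and the drawn product shows neither atom with a formal charge.

The product `C[C@H:3]1[N:1](C)[O:7][C:4](C#N)=[C:6]1C#N` is a neutral five-membered ring that runs from C3 through N1, O7, C4 and C6 back to C3. In this ring C3 is a saturated carbon with four different groups around it: its methyl group, its hydrogen atom, N1 and C6. The product is drawn with a defined configuration at this carbon. N1 keeps its methyl group and is bonded to C3 and O7. C4 bears one cyano group and is bonded to O7, while C6 bears the other cyano group and is bonded to C3. As drawn, the methyl and cyano groups pass unchanged from the reactants to the product.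

Energies are electronic, at B3LYP-D3(BJ)/def2-SVP in the gas phase, counted from the complex of the two partners; how far a bond has come means the share made of its change in Wiberg bond order between the path's two ends. The barrier comes to 10.0 kcal/mol, the reaction energy to -38.7 kcal/mol. At the saddle point C3-C6 measures 2.27 Å (bond order 0.28) and O7-C4 measures 1.99 Å (bond order 0.36). At the saddle point the two forming bonds have come 30% of their way on the mean; its class, 223 steps computed alike, has a median of 31%, with eight of ten from 28% to 33%: this step lies inside that span. Up to a reaction energy of -43.3 kcal/mol, their median, these steps make up the more downhill half, with saddle points at a median of 29%; the other half at 32%: in this class the bonds have come less far at the saddle points of the more downhill steps; this step is of the less downhill half. Taken class by class, 87 classes computed alike: the classes' saddle points lie at a median of 27% in the third with the most downhill median reaction energies (-107.9 kcal/mol to -31.5 kcal/mol), 39% in the middle third, 51% in the third at the uphill end (-9.5 kcal/mol to +39.7 kcal/mol); this step's class, at -43.3 kcal/mol, belongs to the first third; for related steps textbooks know this direction, the more downhill the earlier the saddle point, as the Hammond postulate.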